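Start with the groups on and next to the reacting atoms, and keep your eye on this reaction: `[CH2:7]=[S+:6][O-:1].c1cncc([C:3]#[CH:5])c1>>c1cncc([C:3]2=[CH:5][CH2:7][S:6][O:1]2)c1`. The step drawn here, read from left to right, is a 1,3-dipolar cycloaddition of a sulfine (a thiocarbonyl oxide) to an alkyne. What do you find at the alkyne `[CH:5]#[C:3]c1cccnc1`? C5 is its terminal carbon and carries one hydrogen, while C3 carries a pyridine ring, joined through a ring carbon that has one further ring carbon between it and the ring nitrogen. And the sulfine `[CH2:7]=[S+:6][O-:1]`? Its carbon C7 is a methylene end, doubly bonded to S6, and S6 bears O1; as drawn, sulfur has the formal plus charge and oxygen the formal minus charge. What do you see on the other side? You see one neutral molecule, `[CH:5]1=[C:3](c2cccnc2)[O:1][S:6][CH2:7]1`, with a five-membered ring of O1, C3, C5, C7 and S6. Which bonds are new? C7-C5 forms and O1-C3 forms. Which are gone? The triple bond between C3 and C5 is gone, and you now draw a double bond there; C7-S6 drops to a single bond. What sits at the reacting atoms now? C3 bears O1 and the pyridine ring, C5 bears its hydrogen, and C7 is a methylene group between C5 and S6.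

The two levels differ in how the energy is computed, not in the structures: the geometries are those of B3LYP-D3(BJ)/def2-SVP; by reaction energy is meant the difference between the separate, relaxed molecules of the two sides; all energies are electronic energies in the gas phase. This step's reaction energy is -66.4 kcal/mol at B3LYP-D3(BJ)/def2-SVP and -47.4 kcal/mol at B3LYP-D3(BJ)/def2-TZVP: the reaction energy shifts by +19.0 kcal/mol. Among the 679 steps counted for this class, the shift has a median of +19.0 kcal/mol, eight of ten from +17.7 kcal/mol to +20.7 kcal/mol; among those counted, this step lies inside that span. As to a further step of the class, its reaction energy at B3LYP-D3(BJ)/def2-SVP plus 19.0 kcal/mol stands for the one at B3LYP-D3(BJ)/def2-TZVP, allowing 1.7 kcal/mol, as far as that span reaches from the median; the margin tells how well the one level can stand in for the other in this class, not how accurate either is. Worked on this step, -66.4 kcal/mol plus 19.0 kcal/mol makes -47.4 kcal/mol: the value at B3LYP-D3(BJ)/def2-TZVP, to the tenth.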